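Question: in `COC(=O)CC[c:4]1[n:7][n:8][n:2](C)[n:6]1>>COC(=O)CC[C:4]#[N+:6][N-:2]C.[N:7]#[N:8]`, which bonds between the labelled atoms have to break, which change their order, and what does each reacting atom bear on the two sides of the arrow?

As drawn, from left to right, this step is a loss of dinitrogen from a 2,5-disubstituted tetrazole to a nitrile imine.

C4-N7 and N2-N8 are the two bonds that have to break. C4-N6 and N8-N7 change their order, and no pair of atoms that stands unbonded on the left is bonded on the right. The reactant is a single neutral molecule with a five-membered ring of one carbon and four nitrogens, read round as C4, N7, N8, N2, N6 and back to C4. C4 is the ring carbon: it carries the side chain and no hydrogen. That side chain consists of two methylene groups and a methyl ester group at its end, and it is drawn unchanged on both sides of the arrow. N2 carries a methyl group and is bonded to N8 and N6 in the ring. N6, N7 and N8 carry no substituent. The two bonds that break share no atom, and they cut the ring into two parts: N7 with N8 on one side, and C4 with N6 and N2 on the other. The right-hand side therefore holds two molecules. One is dinitrogen, where N8-N7 is a triple bond and the two atoms bear nothing else. The other is an open chain in which C4-N6 is a triple bond, N6 has a formal positive charge, and N2 has a formal negative charge and keeps its methyl group and its link to N6.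

Both barriers count from the reactant at its lowest located minimum, at B3LYP-D3(BJ)/def2-SVP in the gas phase, with geometries and harmonic frequencies of that level; in this class one molecule passes through the saddle point. Zero-point energy is what a molecule's vibrations keep at absolute zero; a barrier takes in its change from starting point to saddle point. The barrier goes from 45.0 kcal/mol in electronic energy to 41.2 kcal/mol with zero-point energy: by -3.8 kcal/mol. 197 reactions of the class are counted: their median correction is -3.7 kcal/mol, and four of five run from -3.9 kcal/mol to -3.6 kcal/mol. What to try on a further reaction of the class: take off 3.7 kcal/mol, allow a margin of 0.2 kcal/mol; at least four cases in five stayed inside that. What the median correction gives here, 41.3 kcal/mol, misses the computed 41.2 kcal/mol by 0.1 kcal/mol: inside the margin.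

How often such an estimate holds was counted on some computed cases of the class; for further cases it may hold less often.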